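Around the reacting atoms of `[BH3-:3][NH3+:4].C[C:8](C1CCC1)=[O:2]>>[BH2:3][NH2:4].C[C@H:8](C1CCC1)[OH:2]`, the drawing places a methyl group and a cyclobutyl group on the carbonyl carbon C8 of the ketone, with O2 doubly bonded to C8. The step drawn here, read from left to right, is a transfer of two hydrogens from an amine borane to a carbonyl group. The amine borane is ammonia borane, in which B3 and N4 are joined and each carries three hydrogens, H3 on B3 and H4 on N4 among them; boron bears a formal negative charge and nitrogen a formal positive one. H3 passes from B3 to C8: B3-H3 breaks and H3-C8 forms. H4 passes from N4 to O2: H4-N4 breaks and H4-O2 forms. C8-O2 drops to a single bond. On the product side stands an alcohol whose C8 bears the former H3, the hydroxyl oxygen O2, the methyl group and the cyclobutyl group, a stereocentre drawn with one configuration. Beside it stands aminoborane, uncharged as drawn, with two hydrogens each on B3 and N4. One set of geometries, optimised at B3LYP-D3(BJ)/def2-SVP, serves both levels; the energies are electronic, in the gas phase; each reaction energy is taken between the separate, relaxed molecules of the two sides. For this step the calculation gives a reaction energy of -21.7 kcal/mol at M06-2X/def2-TZVP and of -19.4 kcal/mol at ωB97M-V/def2-TZVP; that is a shift of +2.3 kcal/mol. Among the 296 steps counted for this class, shifts run from +2.0 kcal/mol to +2.7 kcal/mol in eight cases of ten, with a median of +2.3 kcal/mol; this step, one of those counted, lies inside that span. For a further step of this class, add 2.3 kcal/mol to the value at M06-2X/def2-TZVP, and the result estimates its reaction energy at ωB97M-V/def2-TZVP; the margin is 0.4 kcal/mol, as far as that span reaches from the median; that margin is on the change of level alone. On this step -21.7 kcal/mol plus 2.3 kcal/mol gives -19.4 kcal/mol, which is the value computed at ωB97M-V/def2-TZVP to the tenth.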